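In `C[CH:9](C)[CH:8](N)[C:4](N)=O>>C[C:9](C)=[CH:8]N.N[CH:4]=O`, an amino group and one hydrogen sit on C8, a carbonyl oxygen and another amino group on the adjacent C4, and two methyl groups and H9 on the adjacent C9. The class of this step gathers steps that start from one molecule, drawn from two public data sets and recomputed alike, in each of which, as here, a carbon-hydrogen bond forms, a carbon-carbon bond breaks, a carbon-hydrogen bond breaks and a carbon-carbon single bond becomes a double bond. The sorting looks at the changing bonds and at which of them share an atom, at nothing beyond in the molecule; the members hold up to 10 non-hydrogen atoms. The reactant `C[CH:9](C)[CH:8](N)[C:4](N)=O` is an open-chain primary amide of an amino acid, with C4 as the amide carbon, C8 as the carbon next to it and C9 as the centre of the isopropyl group on C8. C9 and C4 are both bonded to C8, so H9 starts out on the carbon across C8 from C4. C8-C4 breaks, which parts the molecule into two fragments. C9-H9 breaks as well, and H9 passes to C4, where C4-H9 forms. At the saddle point C4, C8, C9 and H9 make up a ring of four atoms. New in the products are the C8-C9 double bond of the enamine `C[C:9](C)=[CH:8]N`, where C8 now bears the amino group and one hydrogen and C9 the two methyl groups, and the C4-H9 bond of formamide `N[CH:4]=O`, where C4 now bears the former H9 beside the oxygen and the amino group. The geometries come from B3LYP-D3(BJ)/def2-SVP; the barriers, electronic energies in the gas phase, count from the minimum at the reactant end of the path. At M06-2X/def2-TZVP this step's barrier is 91.3 kcal/mol, at ωB97M-V/def2-TZVP 90.8 kcal/mol: a move by -0.5 kcal/mol. Among the 309 steps of its class computed alike the median move is +0.2 kcal/mol; between -1.6 kcal/mol and +1.3 kcal/mol lie eight of ten: this step lies inside that span. A small median move, +0.2 kcal/mol: the allowance is what to mind; take the barrier at M06-2X/def2-TZVP of a next step computed alike and add the median of its class; the barrier at ωB97M-V/def2-TZVP should lie within 1.8 kcal/mol of that: eight of ten or more of the counted steps lay inside. This step itself: 91.3 kcal/mol at M06-2X/def2-TZVP against 90.8 kcal/mol at ωB97M-V/def2-TZVP, 0.5 kcal/mol apart; with the median added 91.5 kcal/mol, 0.7 kcal/mol apart: within the allowance; for this one step adding the median widens the miss. This step belongs to the 309 steps counted.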